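In `COC(=O)[c:2]1nc[cH:1][n:7][n:6]1.C1CC1[C:9]#[CH:4]>>COC(=O)[c:2]1nc[cH:1][cH:4][c:9]1C1CC1.[N:7]#[N:6]` two bonds have to be made, C2-C9 and C1-C4, and two broken, C2-N6 and N7-C1. As drawn, from left to right, this step is a Diels-Alder reaction of a triazine or pyridazine with an alkyne in which dinitrogen leaves in the same kinetic step. From the saddle point the path followed at this level leads down to the aromatic ring and dinitrogen and passes the bicyclic adduct's geometry without stopping at a minimum. The diene partner, `COC(=O)[c:2]1nc[cH:1][n:7][n:6]1`, is a six-membered ring of three carbons and three nitrogens. Its reacting atoms are C2 and C1, and two paths link them around the ring: one runs through the neighbouring nitrogens N6 and N7, the other through a third nitrogen and a carbon, neither of which carries a label. That carbon bears one hydrogen and is bonded to C1. C2 bears a methyl ester group, attached through the carbonyl carbon, while C1 bears one hydrogen. The two reacting ring atoms therefore differ in what they carry. The other partner, `[CH:4]#[C:9]C1CC1`, is a terminal alkyne: C9 bears a cyclopropyl group and C4 bears one hydrogen. The pairing as drawn puts the substituted alkyne carbon on the ester-bearing ring carbon and the hydrogen-bearing alkyne carbon on the hydrogen-bearing ring carbon. N6 and N7 leave as one molecule, `[N:7]#[N:6]`, with N6-N7 drawn as a triple bond. The new ring in `COC(=O)[c:2]1nc[cH:1][cH:4][c:9]1C1CC1` is a pyridine whose sole nitrogen is the unlabelled one. In it, C2 and C9 are neighbours bearing the ester and cyclopropyl groups, and the former alkyne bond C9-C4 is a ring bond. B3LYP-D3(BJ)/def2-SVP for energies, geometries and harmonic frequencies alike, ideal gases at 298.15 K and 1 atm each; in this class two molecules meet at the saddle point, and barriers count from the separated molecules. A free energy of activation holds more than the electronic barrier: the changes in zero-point energy and thermal enthalpy, and the entropy change times minus the temperature. In electronic energy the barrier is 15.2 kcal/mol, in free energy 29.9 kcal/mol: this step's correction comes to +14.7 kcal/mol. Two molecules become one unit at the saddle point, so free motion turns into vibration: the entropy term alone comes to +14.5 kcal/mol. The class is counted over 40 steps: their median correction is +13.8 kcal/mol, and four in five of them fall between +12.2 kcal/mol and +14.7 kcal/mol; the step told here lies at the upper end of that range. On a further step of the class add 13.8 kcal/mol to the electronic barrier and keep a margin of 1.6 kcal/mol: that held in at least four of five counted steps. The rule's answer for this step is 29.0 kcal/mol, the calculated barrier 29.9 kcal/mol; they part by 0.9 kcal/mol: inside the margin.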